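Which groups stand on or next to the reacting atoms? The drawn reaction settles it: `COC(OC)[C:2]1=[CH:6][CH2:1][C:8](=[O:5])[CH2:9]1>>COC(OC)[C:2]([CH:6]=[CH2:1])=[CH2:9].[C-:8]#[O+:5]`. C2 bears a dimethoxymethyl group, whose central carbon carries two methoxy groups and one hydrogen. It is the one substituent on the reacting carbons. C6 carries a single hydrogen, and C1 and C9 are methylene carbons. C8 is the carbonyl carbon, with O5 as its oxygen.

The step drawn here, read from left to right, is a cheletropic loss of carbon monoxide from a cyclic ketone to a diene.

What is each molecule? The reactant `COC(OC)[C:2]1=[CH:6][CH2:1][C:8](=[O:5])[CH2:9]1` is a ketone with a ring of five carbon atoms and one carbon-carbon double bond in that ring. Read by labels, the ring runs from C2 through C6, C1, C8 and C9 and back to C2, and the double bond joins C6 and C2. The diene `[CH2:1]=[CH:6][C:2](=[CH2:9])C(OC)OC` is an open chain of four carbons in the order C1, C6, C2, C9, with the dimethoxymethyl group on the inner carbon C2. The second product `[C-:8]#[O+:5]` is carbon monoxide, made up of C8 and O5.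

Which bonds break? C1-C8 breaks and C9-C8 breaks. These are the two bonds from the carbonyl carbon to its ring neighbours. The drawn step joins no two atoms that were apart.

Which bonds change their order? C1-C6 rises to a double bond, and C2-C9 rises to a double bond. C6-C2 drops to a single bond. C8-O5 is drawn as a double bond in the ketone and as a triple bond in carbon monoxide. No bond of the dimethoxymethyl group stands among those that change, and the hydrogens stay on the carbons that carry them as drawn.

How do the two breaking bonds differ as drawn? C9 stands directly on C2, the carbon with the substituent. C1 stands on C6, the carbon with the hydrogen. So the two methylene carbons that part from C8 have different neighbours, and both become methylene ends of the diene.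

How far along its path does the saddle point of this step lie, and where does that stand among its like?

At B3LYP-D3(BJ)/def2-SVP in the gas phase: electronic energies, counted from the minimum at the reactant end of the path; a bond's progress is the share made of its change in Wiberg bond order between the path's two ends. The barrier comes to 53.4 kcal/mol, the reaction energy to +30.5 kcal/mol. At the saddle point C1-C8 measures 2.16 Å (bond order 0.39) and C9-C8 measures 2.11 Å (bond order 0.42). At the saddle point the two breaking bonds have come 58% of their way on the mean; its class, 333 steps computed alike, has a median of 58%, with eight of ten from 56% to 60%: this step lies inside that span. Of these steps the half with a reaction energy of +28.4 kcal/mol or under has its saddle points at a median of 57%, the other half at 58%: within a point of each other: in this class the two halves do not part; this step is of the more uphill half. Its class beside two others computed alike, in the order of their median reaction energies; each gives that median and the median of how far the bonds have come at the saddle points: 274 steps of the kind a retro-Diels-Alder loss of dinitrogen from a 3,6-dihydropyridazine to a diene: -31.5 kcal/mol, 38%; 142 steps of the kind a loss of carbon dioxide from a beta-lactone ([2+2] cycloreversion to an alkene): -14.7 kcal/mol, 59%; this step's own class, 333 steps: +28.4 kcal/mol, 58%. On a next step of this step's class allow for 2 points to either side of the class's median: eight of ten or more of its steps lie within that.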